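`CC[N-:1]/[N+:9](C)=[N:3]/C.CO[C:5]#[CH:2]>>CC[N:1]1[N:9](C)[N:3](C)[C:5](OC)=[CH:2]1`

`C/[N:3]=[N+:9](\C)[N-:1]C(=O)C(F)(F)F.CO[C:5]#[CH:2]>>CO[C:5]1=[CH:2][N:1](C(=O)C(F)(F)F)[N:9](C)[N:3]1C`

One class holds both reactions shown: taken from left to right as drawn, either one is a 1,3-dipolar cycloaddition of an azimine to an alkyne.

Both left-hand sides hold the same alkyne, which carries a methoxy group on C5 and a hydrogen on C2, and both hold an azimine, a chain of the three nitrogens N1, N9 and N3 with a methyl group on each of N9 and N3. As drawn, N1 has a negative formal charge, N9 a positive one, and N9 and N3 are doubly bonded. Each right-hand side is one molecule, a five-membered ring of N1, N9, N3, C5 and C2 with no formal charges. In the ethyl member and the trifluoroacetyl member alike, the right-hand side has two bonds that the left-hand side lacks: N3-C5 and N1-C2. No two bonded atoms are parted. N3-N9 drops to a single bond, and the triple bond C5-C2 is a double bond in the ring. The methoxy-bearing C5 stands next to N3 in the ring, and the hydrogen-bearing C2 next to N1. The one changed group sits directly on N1, an atom whose bonds change, on both sides of the reaction. In the ethyl member N1 is bonded to a methylene carbon; in the trifluoroacetyl member it is bonded to a carbonyl carbon, whose neighbouring carbon bears the three fluorines. On the right-hand side each group stands on the ring nitrogen bonded to C2.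

Reaction energies are ranked with their signs, the more negative being the lower, and not ranked at 1.0 kcal/mol or less apart; either member's reaction energy is a difference between the separate, relaxed molecules of the two sides: right-hand side less left-hand side; the structures of reactants and products were optimised once, at B3LYP-D3(BJ)/def2-SVP, and their harmonic frequencies come from that level too; the four reaction energies are computed at B3LYP-D3(BJ)/def2-SVP for the gas phase; a molecule's zero-point-corrected energy takes in, beside the electronic energy, the energy that its harmonic vibrations keep at absolute zero.

In electronic energy the reaction energy of the ethyl member is -62.5 kcal/mol and that of the trifluoroacetyl member -72.2 kcal/mol; the difference comes to 9.7 kcal/mol, and the lower value belongs to the trifluoroacetyl member.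

In the zero-point-corrected energy, -58.1 kcal/mol is computed as the reaction energy of the ethyl member, -67.8 kcal/mol as that of the trifluoroacetyl member: the trifluoroacetyl member is lower in reaction energy by 9.7 kcal/mol.

The difference, the trifluoroacetyl member's reaction energy less the ethyl member's, is what a formal exchange would cost or give: the trifluoroacetyl member's reaction forwards together with the ethyl member's backwards.

As the kind of energy changes, the ethyl member's reaction energy shifts by +4.4 kcal/mol, the trifluoroacetyl member's by +4.4 kcal/mol; the difference is -9.7 kcal/mol both times: unchanged to the tenth.

In this class, where 570 pairs of 377 reactions are counted, the median shift of a reaction energy is 4.0 kcal/mol in size, the median change of a difference 0.2 kcal/mol; eight in ten differences change by 0.4 kcal/mol or less; 447 pairs can be ranked in electronic energy, and in the zero-point-corrected energy the ranking is unchanged in 431, reversed in none and lost, as too close, in 16; that count includes this pair.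

If a further pair from the class is to be judged, carry the difference in electronic energy over unchanged; eight times out of ten the difference in the zero-point-corrected energy lies within 0.4 kcal/mol of that; of the 447 ranked pairs the ranking survives in 431; single reaction energies are shifted at least twice as much, 4.0 kcal/mol against 0.2 kcal/mol in the median; the accuracy of the harmonic treatment is not what these counts test.

In this pair the difference is the same to the tenth at both settings, within the rule's 0.4 kcal/mol; and the trifluoroacetyl member keeps the lower reaction energy from electronic energy to the zero-point-corrected energy.

How often such an estimate holds was counted on some computed cases of the class; for further cases it may hold less often.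

With the geometries unchanged, a better level, ωB97M-V/def2-TZVP, gives electronic reaction energies of -63.3 kcal/mol for the ethyl member and -69.9 kcal/mol for the trifluoroacetyl member.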